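The reaction `O=c1o[cH:3][c:7](C(F)(F)F)[cH:5][cH:1]1.CC(C)(C)[C:4]#[CH:8]>>CC(C)(C)[C:4]1=[CH:8][C@H:1]2C(=O)O[C@@H:3]1[C:7](C(F)(F)F)=[CH:5]2` joins the ring of `O=c1[cH:1][cH:5][c:7](C(F)(F)F)[cH:3]o1` to the alkyne `[CH:8]#[C:4]C(C)(C)C`. In the ring, C3 is bonded to the ring oxygen and C1 to the carbonyl carbon. A trifluoromethyl group sits on C7, the neighbour of C3. In the alkyne, C4 carries the tert-butyl group and C8 carries hydrogen. Two bonds form, C1-C8 and C3-C4, and the drawn product `CC(C)(C)[C:4]1=[CH:8][C@@H:1]2[CH:5]=[C:7](C(F)(F)F)[C@H:3]1OC2=O` holds both. In that product C1-C5 and C7-C3 drop to single bonds, and C5-C7 rises to a double bond. C8-C4, a triple bond in the alkyne, is drawn double. The second member starts from `[CH:8]#[C:4]c1ccco1`, where a 2-furyl group takes the place of the tert-butyl group. This one change sits directly on C4, an atom that gains a bond.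

The forecaster reasoned that the ester and trifluoromethyl groups would draw electron density out of the ring. An alkyne able to raise its frontier orbital and to stabilize positive character at C4 should then react faster. The 2-furyl group was expected to do this by conjugating its oxygen lone pair with the alkyne. The forecaster judged that the tert-butyl group would give only weak inductive donation and no conjugation. Its size at the forming C3-C4 bond should add to the barrier of that member. The forecaster concluded that the 2-furyl member would have the lower barrier. It reasoned that the gap would stay moderate because the alkyne would remain a poor reaction partner in both members.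

Energies are given in electronic energy at ωB97M-V/def2-TZVP//B3LYP-D3(BJ)/def2-SVP in the gas phase, unless something else is named, and a barrier is counted from the separated molecules. The blind forecast that the 2-furyl member would have the lower barrier holds: the barrier in electronic energy above the separated molecules at ωB97M-V/def2-TZVP//B3LYP-D3(BJ)/def2-SVP in the gas phase for the tert-butyl member, 22.6 kcal/mol, is higher than that for the 2-furyl member, 20.9 kcal/mol. As for the size of the effect, the blind forecast of 3.0 kcal/mol for the gap by which the 2-furyl member would lie below the other, both barriers taken in electronic energy above the separated molecules at ωB97M-V/def2-TZVP//B3LYP-D3(BJ)/def2-SVP in the gas phase, came out 1.3 kcal/mol too large, which counts as a hit. With the 2-furyl group on C4, the barrier in electronic energy above the separated molecules at ωB97M-V/def2-TZVP//B3LYP-D3(BJ)/def2-SVP in the gas phase of the 2-furyl member lies 1.7 kcal/mol below that of the tert-butyl member.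

By bond order is meant the Wiberg bond order in the IAO basis, by charge the IAO charge, at B3LYP-D3(BJ)/def2-SVP. The varied group stands on C4. The inquiry into the transition states opens with C3-C4 and then takes up C1-C8. At the transition state of the tert-butyl member, C3-C4 and C1-C8 are about equally far along. At the transition state of the 2-furyl member, C1-C8 and C3-C4 are about equally far along. The two members are about the same in the share of its change in bond order that C1-C8 has made, the share of its change in bond order that C3-C4 has made, the charge on C1, the charge on C3 and the charge on C8, all at the transition state. The two saddle points show C4 with a charge of -0.04 e at the transition state of the tert-butyl member and C4 with a charge of -0.06 e at the transition state of the 2-furyl member. The transition state is early in both members. Where the step ends, the reaction energy in electronic energy between the separate, relaxed molecules of the two sides at ωB97M-V/def2-TZVP//B3LYP-D3(BJ)/def2-SVP in the gas phase for the tert-butyl member, -41.4 kcal/mol, and that for the 2-furyl member, -42.4 kcal/mol, are about the same. For a final look at the two barriers, the barrier in electronic energy above the separated molecules at B3LYP-D3(BJ)/def2-SVP in the gas phase for the 2-furyl member, 15.9 kcal/mol, is lower than that for the tert-butyl member, 17.6 kcal/mol.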